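The bonds to be made and broken can be read off `[BH3-:8][NH3+:1].c1ccc(/[N:9]=[CH:5]/c2ccco2)cc1>>[BH2:8][NH2:1].c1ccc([NH:9][CH2:5]c2ccco2)cc1`: H1-N9 and H8-C5 form, while H1-N1 and B8-H8 break.

As drawn, from left to right, this step is a transfer of two hydrogens from an amine borane to an imine.

The amine borane `[BH3-:8][NH3+:1]` carries a formal negative charge on B8 and a formal positive charge on N1. H1 sits on N1 and H8 sits on B8. In the imine `[CH:5](=[N:9]\c1ccccc1)/c1ccco1`, a double bond joins C5 and N9. N9 bears the phenyl ring, and C5 bears the furan ring, a ring of five atoms with one oxygen. H1 moves from N1 to N9, and H8 moves from B8 to C5. C5-N9 drops to a single bond, which gives the amine `c1ccc(NCc2ccco2)cc1`. What remains of the amine borane is `BN`.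

The saddle point of this transfer and the minima on both sides were optimised at B3LYP-D3(BJ)/def2-SVP. Every other level here is a single point on those geometries. The drawings settle which bonds change and leave the energies open.

How high is the barrier at the level of the geometry? Energies are given in electronic energy at B3LYP-D3(BJ)/def2-SVP in the gas phase, unless something else is named, and a barrier is counted from the separated molecules. On that basis, the calculation places the transfer at a 5.8 kcal/mol barrier in electronic energy above the separated molecules at B3LYP-D3(BJ)/def2-SVP in the gas phase.

What do the single points at M06-2X/6-31G(d) give for this saddle point? The step there comes out with a 10.6 kcal/mol barrier in electronic energy above the separated molecules at M06-2X/6-31G(d)//B3LYP-D3(BJ)/def2-SVP in the gas phase.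

And what of ωB97X-D/def2-TZVP, with another functional and another basis set? Here the same saddle point carries an 11.7 kcal/mol barrier in electronic energy above the separated molecules at ωB97X-D/def2-TZVP//B3LYP-D3(BJ)/def2-SVP in the gas phase.

What energy separates the two sides of the step, each taken as separate molecules? The geometry's own level yields a reaction energy in electronic energy between the separate, relaxed molecules of the two sides at B3LYP-D3(BJ)/def2-SVP in the gas phase that comes to -26.3 kcal/mol. The next single point brings a reaction energy in electronic energy between the separate, relaxed molecules of the two sides at M06-2X/6-31G(d)//B3LYP-D3(BJ)/def2-SVP in the gas phase that comes to -26.1 kcal/mol. The remaining single point brings a reaction energy in electronic energy between the separate, relaxed molecules of the two sides at ωB97X-D/def2-TZVP//B3LYP-D3(BJ)/def2-SVP in the gas phase that comes to -29.3 kcal/mol.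

One question remains: how far does the barrier at each single point stand from the barrier at the geometry's own level? Take the two in the order already used. Going from B3LYP-D3(BJ)/def2-SVP to M06-2X/6-31G(d)//B3LYP-D3(BJ)/def2-SVP, in electronic energy in the gas phase, raises the barrier, counted from the separated molecules, by 4.8 kcal/mol. For the second single point, going from B3LYP-D3(BJ)/def2-SVP to ωB97X-D/def2-TZVP//B3LYP-D3(BJ)/def2-SVP, in electronic energy in the gas phase, raises the barrier, counted from the separated molecules, by 5.8 kcal/mol.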